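Compound P, `CC(C)(CO)Nc1nc2sc(C(N)=O)c(N)[c:1]2[c:4](-[c:3]2[c:5]([F:2])c(O)cc[cH:7]2)[n:6]1`, begins at a hydroxyl group on a methylene carbon. That carbon joins a carbon with two methyl groups, whose amino nitrogen sits on a six-membered ring holding two nitrogens. This ring is fused to a five-membered sulfur ring with amino and primary amide groups, and its C4 is bonded to C3 of a benzene ring carrying hydroxyl and fluorine.

Compound Q, `O=C(NC1CC1)c1ccc(Cl)c(Nc2nn[cH:16][c:15]3c2c[n:10][n:12]3-[c:9]2[c:13]([F:8])ccc(F)[cH:14]2)c1`, begins at a cyclopropyl amide on a chlorinated benzene ring. An amino nitrogen leads from there to a six-membered ring with two adjacent nitrogens, fused to a five-membered ring that also has two adjacent nitrogens. N12 of that ring is bonded to C9 of a benzene ring carrying two fluorines.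

Each shows a turn about the bond between two aromatic rings, by way of the flat form. In both drawings the moving bond joins a fused pair of rings to a single benzene ring, but C3-C4 leaves a six-membered ring at a carbon, whereas N12-C9 leaves a five-membered ring at a nitrogen. A neural network potential named OrbMol v2 provided energies and geometries.

Take the first drawing first. Next to the axis of compound P, C7 bears a hydrogen, C5 bears a fluorine, N6 is bare and C1 belongs to a fused ring. In the flat form of compound P C5 lines up with N6, and C7 with C1. Where C5 of compound P passes N6, the nearest approach is F2···N6 at 2.54 Å. At the outset the angle between the two ring planes of compound P is about 65°, at the top 24°, at the finish about 70°.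

The second drawing now takes the same walk around its own axis. Of the four atoms beside the axis of compound Q, N10 is bare, C15 belongs to a fused ring, C14 bears a hydrogen and C13 bears a fluorine. At the top C15 of compound Q faces C14 and N10 faces C13. Where C15 of compound Q passes C14, the nearest approach is H16···H14 at 1.79 Å, and at the top, where N10 of compound Q meets C13, N10···F8 is down to 2.57 Å. The twist about N12-C9 of compound Q moves from about 60° through 0° at the top to about 55°.

Energies are gas-phase electronic energy, counted from the starting form. Taking the top against the start, the computation finds a 15.8 kcal/mol barrier for compound P and a 6.3 kcal/mol barrier for compound Q. A single starting conformer stands behind each barrier. The end of compound P lies at 0.0 kcal/mol against the start, which counts as level, and end minus start of compound Q is 0.0 kcal/mol, too little to call one the lower. Compound Q passes over a barrier 9.5 kcal/mol lower than that of compound P. The hydroxyl side chain of compound P and the cyclopropyl amide of compound Q sit at the far ends of their drawings. These molecules differ in more than the groups next to the axis. All of these figures rest on a single method. The potential was built to copy ωB97M-V in def2-TZVPD. The search covered the route through the form described above. One saddle point was computed in each molecule, and more may exist.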